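`O=C(C1CC[C:5](=[O+:3][O-:6])CC1)C(F)(F)F`

On the left of the reaction as drawn, the reacting carbon C5 is a member of a six-membered carbocycle, and its two neighbours in that ring are methylene groups: `O=C(C1CC[C:5](=[O+:3][O-:6])CC1)C(F)(F)F>>O=C(C1CC[C:5]2(CC1)[O:3][O:6]2)C(F)(F)F`.

The step drawn here, read from left to right, is a closure of a carbonyl oxide to a dioxirane.

C5 bears no hydrogen. Beyond its two ring bonds it has a double bond to O3, which carries the formal positive charge, and O3 in turn bears the terminal oxygen O6, which carries the formal negative charge. The ring carbon three bonds from C5 holds the one substituent of the molecule, a ketone carbonyl whose other side is a trifluoromethyl group. In the step, C5-O6 forms, and C5-O3 drops to a single bond. The product has a new three-membered ring of C5, O3 and O6, which shares C5 with the carbocycle in a spiro junction; C5 now bears two oxygens and its two methylene neighbours, and neither oxygen carries a formal charge.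

The two barriers are taken from the reactant at its lowest located minimum; one level serves throughout, B3LYP-D3(BJ)/def2-SVP in the gas phase, for geometries and harmonic frequencies too; in this class one molecule passes through the saddle point. The energy that vibrations keep at absolute zero, the zero-point energy, differs between starting point and saddle point: that difference is added to the electronic barrier. In electronic energy the barrier is 24.4 kcal/mol, with zero-point energy 23.5 kcal/mol: this step's correction comes to -0.9 kcal/mol. 32 steps of the class are counted: their median correction is -0.9 kcal/mol, and four of five run from -1.4 kcal/mol to -0.7 kcal/mol; this step's correction lies inside that range. Taking 0.9 kcal/mol off the electronic barrier of each of these steps gave the one with zero-point energy to within 0.5 kcal/mol in at least four cases in five: the margin to keep. Applied here the rule yields 23.5 kcal/mol, the calculation 23.5 kcal/mol; that leaves 0.0 kcal/mol, which is inside the margin.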